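`C[N+:8](C)([CH2-:1])[CH2:3][C@H:7](C)C#N`

The nitrogen N8 carries a formal positive charge and four carbon substituents: two methyl groups, the methylene C1, which bears a formal negative charge, and the methylene C3. One atom further along the chain, C3 is bonded to C7, and C7 holds a methyl group, a cyano group and the hydrogen H7. Counted along the chain, C1, N8, C3, C7 and H7 are five atoms. The step as drawn is `C[N+:8](C)([CH2-:1])[CH2:3][C@H:7](C)C#N>>C[N:8](C)[CH3:1].C[C:7](C#N)=[CH2:3]`. As drawn, from left to right, this step is an alpha',beta elimination of a free ammonium ylide over five centres, the ylide carbon taking the beta hydrogen, giving an alkene and a tertiary amine. Comparing the two sides, the H7-C1 bond forms, while the H7-C7 bond and the C3-N8 bond break. C7-C3 rises to a double bond, and the formal charges on N8 and C1 are gone on the product side. The cyano group stays on C7. The two products are the amine `CN(C)C` and the alkene `C=C(C)C#N`.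

The saddle point and the minima on both sides were optimised at B3LYP-D3(BJ)/def2-SVP. The other two levels, M06-2X/def2-TZVP and PBE0-D3(BJ)/def2-TZVP, are single points on those structures. What does going from the level of the geometry to each of these do to the barrier? And how high does the saddle point stand over `[CH2-][N+](C)(C)C[C@H](C)C#N` at each of the three levels? Unless the sentence names something else, read every energy as electronic energy at B3LYP-D3(BJ)/def2-SVP in the gas phase and every barrier as measured from the reactant at its lowest located minimum. The shifts come in the order in which the levels were just named. In electronic energy in the gas phase, the change from B3LYP-D3(BJ)/def2-SVP to M06-2X/def2-TZVP//B3LYP-D3(BJ)/def2-SVP raises the barrier, counted from the reactant at its lowest located minimum, by 5.9 kcal/mol. For the remaining level, in electronic energy in the gas phase, the change from B3LYP-D3(BJ)/def2-SVP to PBE0-D3(BJ)/def2-TZVP//B3LYP-D3(BJ)/def2-SVP raises the barrier, counted from the reactant at its lowest located minimum, by 2.5 kcal/mol. Now the barriers themselves. Level after level on the same structures (the saddle point and the minima on both sides, from B3LYP-D3(BJ)/def2-SVP), the barrier in electronic energy above the reactant at its lowest located minimum in the gas phase reads 5.9 kcal/mol at B3LYP-D3(BJ)/def2-SVP, 11.8 kcal/mol at M06-2X/def2-TZVP and 8.4 kcal/mol at PBE0-D3(BJ)/def2-TZVP.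

There remains the energy of the whole change, from `[CH2-][N+](C)(C)C[C@H](C)C#N` to the amine and the alkene as two separate molecules. The calculation gives a reaction energy that comes to -41.8 kcal/mol in electronic energy between the separate, relaxed molecules of the two sides at B3LYP-D3(BJ)/def2-SVP in the gas phase. Next comes a reaction energy that comes to -38.3 kcal/mol in electronic energy between the separate, relaxed molecules of the two sides at M06-2X/def2-TZVP//B3LYP-D3(BJ)/def2-SVP in the gas phase. The third value is a reaction energy that comes to -38.1 kcal/mol in electronic energy between the separate, relaxed molecules of the two sides at PBE0-D3(BJ)/def2-TZVP//B3LYP-D3(BJ)/def2-SVP in the gas phase.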